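On the reacting atoms of `C=C[C:2](=O)[CH2:8][C:6](=[O:1])[N:7](C)C>>[O:1]=[C:6]=[CH2:8].C=C[C:2](=O)[N:7](C)C` sit a vinyl group and a carbonyl oxygen at C2, two hydrogens at C8 and the oxygen O1 at C6, while N7 carries two methyl groups. A class here gathers steps in which the same bonds change; in this step a carbon-nitrogen bond forms, a carbon-carbon bond breaks, a carbon-nitrogen bond breaks and a carbon-carbon single bond becomes a double bond; its fellow members are steps that start from one molecule, from two public data sets, recomputed here. In the steps of one class the same bonds change and the same ones share an atom; the members have at most 10 non-hydrogen atoms.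

The reactant `C=C[C:2](=O)[CH2:8][C:6](=[O:1])[N:7](C)C` is an open chain, a beta-keto amide with no formal charge on any atom. A vinyl ketone carbonyl at C2 and a dimethylamide carbonyl at C6 flank the methylene carbon C8, the one atom that links the two carbonyl carbons. N7 is bonded to C6 and has no bond to C2 in the reactant; the drawn path between those two atoms runs through C6 and C8. Two bonds break in this step, C8-C2 and N7-C6, and one bond forms, N7-C2. The dimethylamino group thereby passes from the carbonyl carbon C6 to the carbonyl carbon C2. C8-C6 rises to a double bond. At the saddle point, four of the five labelled atoms, N7, C2, C8 and C6, form a ring, and O1 lies outside it. One molecule gives two, and neither of them contains a ring. The ketene `[CH2:8]=[C:6]=[O:1]` is new: its C6 bears double bonds to both C8 and O1, and its C8 is a terminal methylene carbon. In the amide `C=C[C:2](=O)[N:7](C)C`, C2 now bears N7 where the reactant has C8.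

Geometries from B3LYP-D3(BJ)/def2-SVP; on them electronic energies in the gas phase, barriers from the minimum at the reactant end of the path. Between B3LYP/def2-SVP and B3LYP-D3(BJ)/def2-SVP this step's barrier moves by -3.4 kcal/mol: from 62.1 kcal/mol to 58.7 kcal/mol. Of its class 419 steps are computed alike: for them that move has a median of -0.5 kcal/mol, and eight of ten lie between -1.5 kcal/mol and +0.1 kcal/mol: this step lies under the lower end of that span. In the median the class hardly moves, by -0.5 kcal/mol: what matters is the allowance; for a next step computed alike expect the barrier at B3LYP-D3(BJ)/def2-SVP within 1.0 kcal/mol of its barrier at B3LYP/def2-SVP plus the class's median: in the class itself that held for eight of ten or more of the steps. 3.4 kcal/mol is this step's miss with nothing added, 2.9 kcal/mol its miss with the median added (62.1 kcal/mol gives 61.6 kcal/mol, against 58.7 kcal/mol at B3LYP-D3(BJ)/def2-SVP); the second is outside the allowance. The 419 steps counted include this step.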